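I look at the drawing. The step as drawn: `c12c([nH]c3c1c1c(cc3)OC(C=C1)(C)C)[c:4]c(c(c2)C)OC[CH:7]=[CH2:1]>>[nH]1c2[c:4]3c(c(C)cc2c2c4C=CC(C)(C)Oc4ccc21)OC[C@@H:7]3[CH2:1]`. I take the groups around the reacting atoms. C4 is the ring carbon that bears the radical. One ring neighbour of C4 holds the allyloxy oxygen. The other ring neighbour holds the ring nitrogen. That oxygen is bonded to a methylene carbon, and the methylene carbon is bonded to C7. C7 bears one hydrogen and is double-bonded to the terminal C1.

The step is a closure of a five-membered ring by an aryl radical at an allyl group. One bond forms: C7-C4. C1-C7 falls to a single bond. The new ring holds C4, the oxygen-bearing carbon, the oxygen, the methylene carbon and C7. C1 stands outside that ring and bears the radical in the product.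

I have four questions. How close are C7 and C4 at the saddle? How far has C1-C7 stretched there? How large is the barrier? Where does the step end?

I set the geometries side by side. The reactant has C1-C7 at 1.32 Å at the reactant end. The transition state has C7-C4 measuring 2.30 Å in the transition state and a C1-C7 distance of 1.35 Å at the saddle point. The product has C7-C4 at 1.51 Å at the path's end and a C1-C7 distance of 1.48 Å at the path's product end.

Now I turn to the energies, and I work with this setting: gas-phase free energy (Grimme's treatment of low modes, 1 atm and 298 K) is meant, measured from the minimum on the reactant side. A neural network potential named OrbMol v2 supplied both energies and geometries. This step has a 2.6 kcal/mol barrier. Its balance is a reaction energy that comes to -34.2 kcal/mol between the path's two minima. The barrier rests on a single initial conformer. The potential approximates ωB97M-V with def2-TZVPD.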